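How high is the barrier for this ring to move? I turn to the drawing. `[C@H]1([C@@H](O)[C@H]([C@@H](O1)n1c(C)c(c([nH]c1=O)=O)C#[C:2][CH:7]1[CH2:5][CH2:3][CH2:6][CH2:1][CH2:4]1)O)CO` I start at the nitrogen ring. It carries a methyl group and ring carbonyls, and a sugar ring hangs from its nitrogen. That sugar holds hydroxyl groups and a hydroxymethyl arm. An alkyne leaves the nitrogen ring and ends at C2. C2 is bonded to C7, and C7 belongs to a saturated carbon ring, C7-C4-C1-C6-C3-C5. The origin of energies and coordinates is a neural network potential, OrbMol v2. I ask what moves, and I track that carbon ring alone. The motion is a cyclohexane ring leaving its chair. C4, C1, C6, C3 and C5 carry hydrogens alone, while C7 holds the whole alkyne arm. The drawing leaves questions open. Which chair do I start from? The chair is the one in which C2 on C7 is equatorial. Where does the ring go from there? The two minima are a chair and a twist-boat. How does the pucker read along the way? The total pucker of the ring reads 0.59 Å in the transition state, against 0.57 Å in the chair and 0.79 Å in the twist-boat. I note where the numbers come from. The potential was trained to match ωB97M-V in def2-TZVPD. Now I turn to the energies. Gas-phase electronic energy is meant, measured from the starting minimum. The climb out of the chair takes a barrier of 11.6 kcal/mol. A single starting conformer lies behind the barrier. I look at the end of the path. The second minimum sits 6.0 kcal/mol above the first. In the twist-boat I read a barrier of 5.6 kcal/mol for the way back. This is the first leg of a ring inversion; the way on to the other chair was not computed.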